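The groups on and next to the reacting atoms can be read straight off the drawing: `C[C:6](C)=[S+:3][O-:4].CC/[CH:5]=[CH:8]/C=O>>CC[C@@H:5]1[O:4][S:3][C:6](C)(C)[C@H:8]1C=O`. The step drawn here, read from left to right, is a 1,3-dipolar cycloaddition of a sulfine (a thiocarbonyl oxide) to an alkene. In the sulfine on the left, C6 carries two methyl groups and a double bond to S3, and S3 carries O4, with a formal positive charge on sulfur and a formal negative charge on oxygen. Its partner is an open-chain aldehyde with a trans carbon-carbon double bond between C5 and C8. C5 carries an ethyl group and one hydrogen; C8 carries the formyl group and one hydrogen, which puts the aldehyde carbonyl directly beside the alkene. On the right stands a single neutral molecule built around a five-membered ring of O4, S3, C6, C8 and C5. C6-C8 forms between the sulfine carbon and the alkene carbon bearing the formyl group. O4-C5 forms between the sulfine oxygen and the alkene carbon bearing the ethyl group. C6-S3 drops to a single bond, and C8-C5 drops to a single bond; no bonded pair of atoms comes apart completely. In the product, S3 has two neighbours, C6 and O4, and neither it nor O4 bears a formal charge. C5 and C8 are stereocentres, each drawn with a defined configuration. The energies are electronic, in the gas phase; the two levels differ in how the energy is computed, not in the structures: the geometries are those of B3LYP-D3(BJ)/def2-SVP; by reaction energy is meant the difference between the separate, relaxed molecules of the two sides. For this step the calculation gives a reaction energy of -23.6 kcal/mol at B3LYP/def2-SVP and of -33.9 kcal/mol at B3LYP-D3(BJ)/def2-SVP; that is a shift of -10.3 kcal/mol. For this class (512 counted steps), the median shift is -9.6 kcal/mol and eight of ten fall between -11.6 kcal/mol and -7.4 kcal/mol; this step is among those counted and lies inside that span. With a further step of this class in hand, take 9.6 kcal/mol off the value at B3LYP/def2-SVP, and the result estimates that step's reaction energy at B3LYP-D3(BJ)/def2-SVP, usually to within 2.2 kcal/mol (how far that span reaches from its median); what the margin covers is the shift's spread among the counted steps, not the error of either level. On this step: -23.6 kcal/mol less 9.6 kcal/mol gives -33.2 kcal/mol; the calculation at B3LYP-D3(BJ)/def2-SVP has -33.9 kcal/mol, 0.7 kcal/mol away, inside the margin.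

How often such an estimate holds was counted on some computed cases of the class; for further cases it may hold less often.

Oxidised sulfur needs a larger basis than def2-SVP. On the same geometries the more reliable ωB97M-V/def2-TZVP gives this step a reaction energy of -27.8 kcal/mol.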